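The question is what the barrier of this step amounts to: counted from which point, at which level of theory and in which medium.

The reaction as drawn is `CCC[C:7]([C-:4](S(C)(=O)=O)[N+:1](C)=[CH2:2])=[O:5]>>CCC[C:7]1=[C:4](S(C)(=O)=O)[N:1](C)[CH2:2][O:5]1`. C4 carries the methylsulfonyl group and the negative formal charge, and it stands between N1 and the carbonyl carbon C7. N1 carries a methyl group and the positive formal charge, and it is double-bonded to the methylene end C2. C7 carries the propyl chain and the carbonyl oxygen O5.

As drawn, from left to right, this step is a ring closure of an acyl azomethine ylide to a 4-oxazoline.

C2-O5 forms, joining the methylene end to the carbonyl oxygen. N1-C2 drops to a single bond, C7-O5 drops to a single bond and C4-C7 rises to a double bond, all as drawn. The product holds a five-membered ring and carries no formal charges.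

How high is the climb from the open reactant to the saddle point? Does the number stay put when the zero moves, or when the level changes on the same geometries? What does a continuum medium do to it? And where does the step lead?

In this answer, what follows is electronic energy at ωB97M-V/def2-TZVP on geometries from B3LYP-D3(BJ)/def2-SVP in the gas phase, with each barrier counted from the reactant at its lowest located minimum, wherever nothing else is named. The ring closure has a barrier that comes to 1.6 kcal/mol above the reactant at its lowest located minimum, in electronic energy at ωB97M-V/def2-TZVP//B3LYP-D3(BJ)/def2-SVP in the gas phase.

The end of the path offers a starting point of its own, and from there the calculation finds a barrier that comes to 1.6 kcal/mol above the minimum at the reactant end of the path, in electronic energy at ωB97M-V/def2-TZVP//B3LYP-D3(BJ)/def2-SVP in the gas phase.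

Now the level of theory: level after level on the same structures (the saddle point and the minima on both sides, from B3LYP-D3(BJ)/def2-SVP), the barrier in electronic energy above the reactant at its lowest located minimum in the gas phase reads 1.8 kcal/mol at B3LYP-D3(BJ)/def2-SVP, 1.3 kcal/mol at PBE0-D3(BJ)/def2-TZVP, 2.1 kcal/mol at ωB97X-D/6-311+G(d,p), 2.1 kcal/mol at ωB97X-D/def2-TZVP and 1.6 kcal/mol at ωB97M-V/def2-TZVP.

Three shifts belong beside these values. The first concerns the hybrid functional: set against B3LYP-D3(BJ)/def2-SVP, PBE0-D3(BJ)/def2-TZVP//B3LYP-D3(BJ)/def2-SVP moves the barrier, counted from the reactant at its lowest located minimum, by 0.5 kcal/mol: the two values count as about the same; both barriers are in electronic energy in the gas phase. Next, set against B3LYP-D3(BJ)/def2-SVP, ωB97X-D/6-311+G(d,p)//B3LYP-D3(BJ)/def2-SVP moves the barrier, counted from the reactant at its lowest located minimum, by 0.3 kcal/mol: the two values count as about the same; both barriers are in electronic energy in the gas phase. Then, set against B3LYP-D3(BJ)/def2-SVP, ωB97X-D/def2-TZVP//B3LYP-D3(BJ)/def2-SVP moves the barrier, counted from the reactant at its lowest located minimum, by 0.3 kcal/mol: the two values count as about the same; both barriers are in electronic energy in the gas phase.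

The continuum media come at the end of the survey. In the first of them, the barrier, counted from the reactant at its lowest located minimum, rises by 1.3 kcal/mol on the way from the gas phase into a conductor-like polarizable continuum model of acetonitrile, at B3LYP-D3(BJ)/def2-SVP, in electronic energy. With the second, the barrier, counted from the reactant at its lowest located minimum, moves by 1.0 kcal/mol on the way from the gas phase into the SMD (solvation model based on density) continuum model of acetonitrile, at B3LYP-D3(BJ)/def2-SVP, in electronic energy: the two values count as about the same. The third gives a further case: the barrier, counted from the reactant at its lowest located minimum, moves by 0.8 kcal/mol on the way from the gas phase into a conductor-like polarizable continuum model of toluene, at B3LYP-D3(BJ)/def2-SVP, in electronic energy: the two values count as about the same. In the fourth, the barrier, counted from the reactant at its lowest located minimum, moves by 0.5 kcal/mol on the way from the gas phase into the SMD (solvation model based on density) continuum model of toluene, at B3LYP-D3(BJ)/def2-SVP, in electronic energy: the two values count as about the same.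

The step ends with a reaction energy of -12.5 kcal/mol between the minima at the two ends of the path, in electronic energy at B3LYP-D3(BJ)/def2-SVP in the gas phase. The ring closure has a reaction energy of -17.9 kcal/mol between the minima at the two ends of the path, in electronic energy at ωB97M-V/def2-TZVP//B3LYP-D3(BJ)/def2-SVP in the gas phase.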